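In `CC(C)/[CH:2]=[S+:7]/[O-:4].COC(=O)C[C:3]#[C:8]C>>COC(=O)C[C:3]1=[C:8](C)[C@H:2](C(C)C)[S:7][O:4]1` the bonds to be made are C2-C8 and O4-C3, and none is drawn as breaking outright; C2-S7 drops to a single bond and C8-C3 drops to a double bond. The step drawn here, read from left to right, is a 1,3-dipolar cycloaddition of a sulfine (a thiocarbonyl oxide) to an alkyne.

The sulfine `CC(C)/[CH:2]=[S+:7]/[O-:4]` carries its reacting atoms as a chain of three, C2, S7 and O4. C2 bears one hydrogen and an isopropyl group and is joined to S7 by a double bond. S7 bears a formal positive charge. O4, singly bonded to S7, bears a formal negative charge, and the molecule as a whole is neutral. The alkyne `C[C:8]#[C:3]CC(=O)OC` has its triple bond between C3 and C8, inside the carbon chain, and neither atom bears a hydrogen. C8 carries a methyl group. C3 carries a methylene group, and this methylene is attached to the carbonyl carbon of a methyl ester. The two ends of the alkyne are therefore different, and the drawn reaction pairs them in one definite way: C2 of the sulfine is joined to the methyl-bearing C8, and O4 is joined to C3, the end with the methylene group. S7-O4 is drawn as a single bond on each side of the arrow.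

The product `COC(=O)C[C:3]1=[C:8](C)[C@H:2](C(C)C)[S:7][O:4]1` contains a new five-membered ring of C2, C8, C3, O4 and S7, with formal charges on none of its atoms. C3 and C8 are the double-bonded pair of this ring, and C2 is now a stereocentre bearing hydrogen, the isopropyl group, S7 and C8.

In this class two molecules meet at the saddle point; level, geometries and harmonic frequencies: B3LYP-D3(BJ)/def2-SVP, gas phase; both barriers count from the separated molecules. Vibrations keep half a quantum each even at absolute zero: the zero-point energy; its change on the way to the saddle point goes into the barrier. In electronic energy 10.4 kcal/mol, with zero-point energy 11.7 kcal/mol: this reaction's correction comes to +1.3 kcal/mol. In the 615 reactions counted for this class the median correction is +1.0 kcal/mol, four in five from +0.7 kcal/mol to +1.3 kcal/mol. What to try on a further reaction of the class: add 1.0 kcal/mol, allow a margin of 0.3 kcal/mol; at least four cases in five stayed inside that. Here: 10.4 kcal/mol plus 1.0 kcal/mol makes 11.4 kcal/mol, against 11.7 kcal/mol computed: 0.3 kcal/mol apart, inside the margin.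

How often such an estimate holds was counted on some computed cases of the class; for further cases it may hold less often.

Oxidised sulfur needs a larger basis than def2-SVP. B3LYP-D3(BJ)/def2-SVP puts this step's electronic barrier too low: on the same geometries ωB97M-V/def2-TZVP gives 20.9 kcal/mol.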